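`Br[C:2]#[N+:6][O-:3].COC(=O)[C:5](SC)=[CH2:1]`

Bromine sits directly on C2, and the only other neighbour of that carbon is N6. The chain runs C2, N6, O3, with a formal plus on N6 and a formal minus on O3, so `Br[C:2]#[N+:6][O-:3]` is bromonitrile oxide, with the halogen at its carbon end and a bare oxygen at the other.

The other molecule, `COC(=O)[C:5](SC)=[CH2:1]`, is a methyl acrylate with an extra group on the alkene. Its alkene carbons are C5 and C1. C5 carries two groups: the methyl ester group, attached through its carbonyl carbon, and a methylthio group, attached through sulfur. C1 is a plain methylene end with two hydrogens, so all the substitution of the alkene stands on one carbon.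

The whole change, labels included: `Br[C:2]#[N+:6][O-:3].COC(=O)[C:5](SC)=[CH2:1]>>COC(=O)[C@:5]1(SC)[C:2](Br)=[N:6][O:3][CH2:1]1`. C2-C5 forms, joining the bromine-bearing carbon to the alkene carbon with the two groups, and O3-C1 forms, joining the oxygen to the methylene end. The triple bond C2-N6 becomes a double bond, and C5-C1 drops to a single bond. O3-N6 is drawn as a single bond on both sides. The formal charges on N6 and O3 are gone in the product.

The product `COC(=O)[C@@:5]1(SC)[CH2:1][O:3][N:6]=[C:2]1Br` is a five-membered ring with oxygen and nitrogen adjacent, an isoxazoline. Going round it: O3, N6, C2, C5, C1, back to O3. Bromine stays on C2, now the carbon of the ring's carbon-nitrogen double bond. C5 is a quaternary ring carbon that keeps both the methyl ester group and the methylthio group, and it is a stereocentre, drawn with one configuration. C1 is the ring methylene, between C5 and O3.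

For this reaction's class there is a card, counted over 48 reactions that we computed ourselves; as drawn, each is a 1,3-dipolar cycloaddition of a nitrile oxide to an alkene, and each has a path that joins its two ends; all of them are computed here along the path that bonds the substituted carbon of the alkene to the carbon end of the dipole, pair a nitrile oxide with a 1,1-disubstituted alkene, and vary in the group on the nitrile oxide's carbon and in the group on the acrylate carbon that bears the ester. The level is ωB97M-V/def2-TZVP//B3LYP-D3(BJ)/def2-SVP in the gas phase, the energies are electronic, and a barrier counts from the separated molecules. The card's barriers have a median of 11.9 kcal/mol; eight of ten lie between 9.2 kcal/mol and 14.7 kcal/mol. The card's test on itself: each member is left out in turn and given the median of the others; the mean absolute error is 1.8 kcal/mol, and 58% of the estimates lie within two kcal/mol. This reaction's own estimate, made without it, is 11.9 kcal/mol. Calculated, the barrier is 11.4 kcal/mol. Against the card's middle eight tenths this barrier lies inside the span. The estimate missed by 0.5 kcal/mol, too high; that is smaller than the card's mean error of 1.8 kcal/mol. At the saddle point, C2-C5: between 2.20 Å and 2.29 Å in eight of ten of the card's reactions, 2.24 Å by the card's estimate, 2.29 Å in the calculation; O3-C1: between 2.11 Å and 2.25 Å in eight of ten of the card's reactions, 2.20 Å by the card's estimate, 2.20 Å in the calculation. By how far its bonds have changed, this is an early transition state.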